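A forecaster handed this step sees the structures and the bonds that change, while everything the calculation holds stays hidden from it. The step as drawn is `C[N-:7][N+:4]#[C:2]C(F)(F)F.C1COC([C:1]#[CH:3])O1>>C[n:7]1[n:4][c:2](C(F)(F)F)[cH:3][c:1]1C1OCCO1`. As drawn, from left to right, this step is a 1,3-dipolar cycloaddition of a nitrile imine to an alkyne. Partner A is `C[N-:7][N+:4]#[C:2]C(F)(F)F`, which bears C2, N4 and N7, and partner B is `[CH:3]#[C:1]C1OCCO1`, which bears C1 and C3.

What exactly can be read off the drawing? Partner A carries a methyl group on N7 and a trifluoromethyl group on C2, with N4 standing between these two atoms. Partner B is a terminal alkyne: C3 bears the hydrogen, and C1 bears a five-membered ring with two oxygens. The bonds C2-C3 and N7-C1 form, and they close a five-membered ring of C2, N4, N7, C1 and C3. The drawing is silent on the height of the barrier, on the lengths of the forming bonds at the saddle point, and on how far along the path that saddle point lies.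

What can be inferred from the drawing alone? The forecaster reasoned that the trifluoromethyl group should activate the dipole. It expected partner A to cost little in distortion. It expected partner B to need only some bending of the alkyne. It reasoned that the binding within the complex of the two partners would also have to be overcome. The forecaster pictured the geometry next. It argued that a strongly exothermic ring closure should give an early transition state with long forming bonds. The forecaster thought that the terminal carbon C3 would be the nucleophilic end and would attack C2. It expected the group on C1 to delay N7-C1, so that C2-C3 should be the shorter of the two forming bonds. The forecaster concluded that the position would be early.

Now each of these has to be tested, and an energy means little until its zero is named: the setting, unless another is named: electronic energy, ωB97M-V/def2-TZVP//B3LYP-D3(BJ)/def2-SVP, the gas phase, with a barrier measured from the complex of the two partners. Is there one saddle point between the two ends, or several? The path has a single stage. What separates those two ends? The calculation places a reaction energy of -116.3 kcal/mol at ωB97M-V/def2-TZVP//B3LYP-D3(BJ)/def2-SVP in the gas phase, in electronic energy, between the minima at the two ends of the path between them. And how high is the climb to the saddle point? The answer is a barrier of 10.0 kcal/mol at ωB97M-V/def2-TZVP//B3LYP-D3(BJ)/def2-SVP in the gas phase, in electronic energy, above the complex of the two partners. The blind forecast of 12.0 kcal/mol for the barrier in electronic energy above the complex of the two partners at ωB97M-V/def2-TZVP//B3LYP-D3(BJ)/def2-SVP in the gas phase lies 2.0 kcal/mol over the calculated value and counts as a hit.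

The geometry comes next, and a length at the saddle point needs a yardstick. Where must C2-C3 end up? The finished ring has a C2-C3 distance of 1.41 Å at the product end of the path. And at the saddle point? The optimised structure has a C2-C3 distance of 2.31 Å at the transition state. The forecast of 2.25 Å for C2-C3 is 0.06 Å shorter than the calculated value and counts as a hit.

The same two questions go to the other new bond. The finished ring has an N7-C1 distance of 1.37 Å at the product end of the path, and the saddle point has an N7-C1 distance of 2.51 Å at the transition state. The forecast of 2.55 Å for N7-C1 is 0.04 Å longer than the calculated value and counts as a hit.

Distances leave open how much bonding exists at those separations, and that needs a definition: bond orders are Wiberg bond orders in the IAO basis and charges are IAO charges, at B3LYP-D3(BJ)/def2-SVP. What of N4-N7, C2-N4 and C3-C1, whose computed order goes down along the path? The saddle point has an N4-N7 bond order of 1.57 at the transition state, a C2-N4 bond order of 2.00 and a C3-C1 bond order of 2.66. Has charge passed between the partners there? The calculation assigns a net charge of 0.02 e on partner A at the transition state and a net charge of -0.02 e on partner B at the transition state. And the two new bonds? The bond order of N7-C1 at the transition state, 0.15, is smaller than that of C2-C3, 0.22. What share of the whole change is that? C2-C3 has made 16% of its change in bond order at the transition state, and N7-C1 has made 12% of its change in bond order. On average the two forming bonds stand at 14% of their change in bond order. On where the saddle point lies along the path, the blind forecast that the transition state would be early holds: the saddle point is early.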